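In `FC(F)(F)[C:7]([CH:2]=[CH2:6])=[O:9].C1CO[CH:8]=[CH:5]C1>>FC(F)(F)[C:7]1=[CH:2][CH2:6][C@H:5]2CCCO[C@H:8]2[O:9]1` the bonds to make are C6-C5 and O9-C8. As drawn, from left to right, this step is a hetero-Diels-Alder reaction of a heterodiene with an alkene. The heterodiene is trifluoromethyl vinyl ketone. Its four reacting atoms form the chain O9, C7, C2, C6, with one double bond between O9 and C7 and another between C2 and C6. C7 is the carbonyl carbon and carries the trifluoromethyl group, C2 carries one hydrogen, and C6 is a methylene end. The alkene is dihydropyran, a six-membered ring with one oxygen in it. Its double bond joins C8 and C5. C8 is bonded to the ring oxygen and carries one hydrogen; C5 carries one hydrogen and is bonded to a ring methylene group. The methylene end C6 bonds to C5, and the carbonyl oxygen O9 bonds to C8. C7-O9 drops to a single bond, as do C6-C2 and C5-C8, and C2-C7 rises to a double bond. The product has a new six-membered ring of O9, C7, C2, C6, C5 and C8, fused to the pyran ring along C5-C8. C8 now bears two oxygens, O9 and the pyran oxygen, and C7 bears O9 by a single bond. In this class two molecules meet at the saddle point; level, geometries and harmonic frequencies: B3LYP-D3(BJ)/def2-SVP; ideal gases, 298.15 K, 1 atm each; barriers count from the separated molecules. A Gibbs free energy of activation adds to the electronic barrier the changes in zero-point energy, thermal enthalpy and, times minus the temperature, entropy. A correction of +15.1 kcal/mol leads from this step's barrier of 9.6 kcal/mol in electronic energy to 24.7 kcal/mol in free energy. Taken alone the entropy term amounts to +14.1 kcal/mol; joining two freely moving molecules into one unit at the saddle point trades translation and rotation for vibration. In the 153 steps counted for this class the median correction is +14.6 kcal/mol, four in five from +13.8 kcal/mol to +15.5 kcal/mol; this step's correction lies inside that range. With only the electronic barrier of a further step in hand: add 14.6 kcal/mol, keep 0.9 kcal/mol as margin; at least four of five counted steps lay inside. This step's own sum, 24.2 kcal/mol, misses the computed 24.7 kcal/mol by 0.5 kcal/mol: inside the margin. On the same geometries the more reliable ωB97M-V/def2-TZVP gives this step an electronic barrier of 17.1 kcal/mol.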